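`[N-:2]=[N+:1]=[O:8].CCOC(=O)[C:9]1=[CH:3]CCCC1`

Notes to self: four ring closures, one skeleton, one group changed.

Start with the alkene partners as drawn. All four are cyclohexenes with the ring double bond between C9 and C3. C3 carries one hydrogen and one ring methylene, and C9 carries a ring methylene and the group that varies. In the ethoxycarbonyl member, `CCOC(=O)[C:9]1=[CH:3]CCCC1`, the atom on C9 is a carbonyl carbon, and that carbon also holds the ethoxy oxygen. In the ethyl member, `CC[C:9]1=[CH:3]CCCC1`, and the propyl member, `CCC[C:9]1=[CH:3]CCCC1`, a plain saturated chain sits on C9, two carbons long for ethyl and three for propyl. In the acetoxymethyl member, `CC(=O)OC[C:9]1=[CH:3]CCCC1`, a methylene sits on C9, its oxygen neighbour belongs to the acetate, and that oxygen carries the acetyl carbonyl. So as drawn there are two groups of members: one with a carbonyl carbon directly on C9, and three with a saturated carbon there. Of those three, two are plain alkyl and one has an oxygen on the methylene.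

The other partner is the same everywhere: `[N-:2]=[N+:1]=[O:8]`, a chain of three atoms with N1 in the middle. N1 bears the formal plus charge and N2 the formal minus charge.

Here is the ethoxycarbonyl case written out: `[N-:2]=[N+:1]=[O:8].CCOC(=O)[C:9]1=[CH:3]CCCC1>>CCOC(=O)[C@@:9]12CCCC[C@@H:3]1[N:2]=[N:1][O:8]2`. Two bonds form, O8-C9 and N2-C3, and the reacting atoms O8, N1, N2, C3 and C9 make a ring of five atoms at the transition state. On the way, C9-C3 drops to a single bond, and O8-N1 drops to a single bond too. The product has the new ring fused to the six-membered carbon ring, with C9 and C3 as the shared atoms. The group on C9 stays on the carbon that takes up O8, and the hydrogen stays on the carbon that takes up N2. The other three members are drawn the same way, with their own group on C9.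

Now what one would expect from the structures alone. The forecaster took N2 for the nucleophilic end of the dipole, which is probably mistaken: in nitrous oxide that end is usually the oxygen. On the forecaster's premise, groups on C9 that drain electron density from the double bond should lower the barrier, and groups that donate should raise it. The forecaster reasoned that the ester group would turn C3 into the electron-poor beta carbon of an unsaturated ester, and that N2 would attack exactly there. The forecaster expected that the ethoxycarbonyl member would have the lowest barrier. The acetoxymethyl group was thought to pull electron density inductively through its methylene. On the same premise, that pull should still ease attack by nitrogen compared with a plain alkyl chain, and the forecaster expected that this member would come second. Ethyl and propyl were thought to be weakly donating and nearly identical electronically. The forecaster reasoned that the propyl chain would offer a little more polarizable surface to the dipole. Its barrier should sit slightly below the ethyl one, and the forecaster expected that ethyl would come highest.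

Convention for everything below: the setting, unless another is named: electronic energy, ωB97M-V/def2-TZVP//B3LYP-D3(BJ)/def2-SVP, the gas phase, with a barrier measured from the separated molecules.

Now the barriers themselves. The blind forecast that the barriers would rise in the order the ethoxycarbonyl member, the acetoxymethyl member, the propyl member and the ethyl member does not hold: in rising order of the barrier in electronic energy above the separated molecules at ωB97M-V/def2-TZVP//B3LYP-D3(BJ)/def2-SVP in the gas phase: the propyl member, 28.6 kcal/mol, and the ethyl member, 28.7 kcal/mol, and the acetoxymethyl member, 29.1 kcal/mol, about the same; the ethoxycarbonyl member, 30.5 kcal/mol. The spread across the members is a range of 1.9 kcal/mol between the lowest and the highest value of the barrier in electronic energy above the separated molecules at ωB97M-V/def2-TZVP//B3LYP-D3(BJ)/def2-SVP in the gas phase in the series.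

What else changes from member to member? Take the reaction energy next. In rising order of the reaction energy in electronic energy between the separate, relaxed molecules of the two sides at ωB97M-V/def2-TZVP//B3LYP-D3(BJ)/def2-SVP in the gas phase: the ethyl member, -13.7 kcal/mol, and the propyl member, -13.5 kcal/mol, about the same; the acetoxymethyl member, -12.3 kcal/mol; the ethoxycarbonyl member, -7.9 kcal/mol.

Now the transition states. In the ethoxycarbonyl one, the ester carbonyl is turned s-cis to the reacting C9-C3 double bond. Look at N2-C3 for a start. In rising order of the length of N2-C3 at the transition state: the ethoxycarbonyl member, 1.92 Å; the acetoxymethyl member, 2.00 Å, and the ethyl member, 2.01 Å, and the propyl member, 2.01 Å, about the same. The partner bond O8-C9 comes with an O8-C9 distance of 2.12 Å at the transition state of the ethoxycarbonyl member and an O8-C9 distance of 2.10 Å at the transition state of the acetoxymethyl member. The two alkyl members have an O8-C9 distance of 2.12 Å at the transition state of the ethyl member and an O8-C9 distance of 2.12 Å at the transition state of the propyl member.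

For the next numbers, the bond orders are of Wiberg's kind, in the IAO basis, at B3LYP-D3(BJ)/def2-SVP. How far have the two forming bonds come? O8-C9 has covered 32% of the way to its product bond order at the transition state of the ethoxycarbonyl member, and N2-C3 has covered 51% of the way to its product bond order. At the transition state of the ethoxycarbonyl member, O8-C9 is less advanced than N2-C3. On to the acetoxymethyl case: O8-C9 has covered 34% of the way to its product bond order at the transition state of the acetoxymethyl member, and N2-C3 has covered 47% of the way to its product bond order. O8-C9 has covered 34% of the way to its product bond order at the transition state of the ethyl member, and N2-C3 has covered 47% of the way to its product bond order. O8-C9 has covered 34% of the way to its product bond order at the transition state of the propyl member, and N2-C3 has covered 47% of the way to its product bond order.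

As for the place of the saddle point on the path, the transition state is central in all four members.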